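I look at `c1cc[n:7]c(C2CCC2)c1.[CH2:2]1[O:6][O:9]1>>c1cc[n+:7]([O-:6])c(C2CCC2)c1.[CH2:2]=[O:9]` and list the bonds. N7-O6 has to form. O6-O9 has to break, and O6-C2 has to break too.

The step drawn here, read from left to right, is an oxidation of a pyridine at nitrogen to its N-oxide by a dioxirane.

Now I go through the atoms one at a time. N7 stands in the six-membered ring of `c1ccc(C2CCC2)[n:7]c1`, next to the ring carbon that carries the cyclobutyl group. The three-membered ring of `[CH2:2]1[O:6][O:9]1` holds C2, O6 and O9. O6 leaves that ring and ends up on N7 in `[O-:6][n+:7]1ccccc1C1CCC1`, with a formal plus charge on N7 and a formal minus charge on O6. C2 and O9 remain as `[CH2:2]=[O:9]`. O9-C2 rises to a double bond.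

Next I fix the structures I work with. The saddle point and the minima on both sides were optimised at B3LYP-D3(BJ)/def2-SVP in the gas phase. Each other level I take up is a single point on those geometries. That leaves my questions. How high is this saddle point at each level? What does the reaction energy come to at each level? How far does each number differ from level to level?

Energies are given in electronic energy at B3LYP-D3(BJ)/def2-SVP in the gas phase and a barrier is counted from the separated molecules, unless something else is named.

I begin at the optimisation level, with a barrier of 8.6 kcal/mol above the separated molecules, in electronic energy at B3LYP-D3(BJ)/def2-SVP in the gas phase. The first single point has a barrier of 8.8 kcal/mol above the separated molecules, in electronic energy at B3LYP-D3(BJ)/def2-TZVP//B3LYP-D3(BJ)/def2-SVP in the gas phase. The second single point brings a barrier of 19.7 kcal/mol above the separated molecules, in electronic energy at M06-2X/6-311+G(d,p)//B3LYP-D3(BJ)/def2-SVP in the gas phase. The third single point comes out with a barrier of 22.5 kcal/mol above the separated molecules, in electronic energy at M06-2X/6-31G(d)//B3LYP-D3(BJ)/def2-SVP in the gas phase.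

Now I turn to the two ends of the step. The optimisation level has a reaction energy of -35.3 kcal/mol between the separate, relaxed molecules of the two sides, in electronic energy at B3LYP-D3(BJ)/def2-SVP in the gas phase. The first single point has a reaction energy of -33.6 kcal/mol between the separate, relaxed molecules of the two sides, in electronic energy at B3LYP-D3(BJ)/def2-TZVP//B3LYP-D3(BJ)/def2-SVP in the gas phase. The second brings a reaction energy of -30.0 kcal/mol between the separate, relaxed molecules of the two sides, in electronic energy at M06-2X/6-311+G(d,p)//B3LYP-D3(BJ)/def2-SVP in the gas phase. The third comes out with a reaction energy of -25.8 kcal/mol between the separate, relaxed molecules of the two sides, in electronic energy at M06-2X/6-31G(d)//B3LYP-D3(BJ)/def2-SVP in the gas phase.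

Last, I measure each single point from the barrier I began with, in the same order.

In electronic energy in the gas phase, the change from B3LYP-D3(BJ)/def2-SVP to B3LYP-D3(BJ)/def2-TZVP//B3LYP-D3(BJ)/def2-SVP moves the barrier, counted from the separated molecules, by 0.2 kcal/mol: the two values count as about the same.

On to the second single point: in electronic energy in the gas phase, the change from B3LYP-D3(BJ)/def2-SVP to M06-2X/6-311+G(d,p)//B3LYP-D3(BJ)/def2-SVP raises the barrier, counted from the separated molecules, by 11.1 kcal/mol.

And the third: in electronic energy in the gas phase, the change from B3LYP-D3(BJ)/def2-SVP to M06-2X/6-31G(d)//B3LYP-D3(BJ)/def2-SVP raises the barrier, counted from the separated molecules, by 13.9 kcal/mol.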